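Two bonds have to be made in `C1C[C:7](=[CH2:1])[C:2]1=[CH2:3].C[CH:8]=[S:6]>>C[C@@H:8]1[CH2:3][C:2]2=[C:7](CC2)[CH2:1][S:6]1`: C3-C8 and C1-S6. As drawn, from left to right, this step is a hetero-Diels-Alder reaction of a diene with a thiocarbonyl compound. The diene `[CH2:3]=[C:2]1CC[C:7]1=[CH2:1]` is a four-membered carbocycle in which the neighbouring ring carbons C2 and C7 each carry an exocyclic methylene group, C3 on C2 and C1 on C7. The reacting ends C3 and C1 each bear two hydrogens. The partner `C[CH:8]=[S:6]` has a carbon-sulfur double bond, C8-S6, and C8 bears a methyl group and one hydrogen. C8-S6, C3-C2 and C7-C1 drop to single bonds, and C2-C7 rises to a double bond. New in `C[C@@H:8]1[CH2:3][C:2]2=[C:7](CC2)[CH2:1][S:6]1` is a six-membered ring of sulfur and five carbons, fused to the four-membered ring at C2-C7. C8 is now a stereocentre bearing methyl, hydrogen, C3 and S6, and S6 links C8 and C1. Gas phase, electronic energies, barriers from the separated molecules; the geometries come from B3LYP-D3(BJ)/def2-SVP. Between B3LYP-D3(BJ)/def2-SVP and B3LYP-D3(BJ)/def2-TZVP this step's barrier moves by +2.7 kcal/mol: from 3.4 kcal/mol to 6.1 kcal/mol. In its class the 148 steps computed alike have a median move of +3.6 kcal/mol; eight of ten are found in the span from +2.6 kcal/mol to +4.5 kcal/mol: this step lies inside that span. Take what B3LYP-D3(BJ)/def2-SVP gives for the barrier of a next step computed alike, add the class's median, and the result estimates the B3LYP-D3(BJ)/def2-TZVP barrier within an allowance of 1.0 kcal/mol: among the steps counted the allowance covered eight of ten or more. Before anything is added, this step's two barriers stand 2.7 kcal/mol apart; the sum with the median, 7.0 kcal/mol, is 0.9 kcal/mol off, within the allowance. This step is not among the 148 steps counted.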